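`CCOC(=O)/[CH:9]=[CH:8]/C.FC(F)(F)[C:4](=[O:2])[O:1][OH:5]>>CCOC(=O)[C@@H:9]1[C@@H:8](C)[O:5]1.FC(F)(F)[C:4]([OH:2])=[O:1]`

`CC(C)/[CH:9]=[CH:8]/C.FC(F)(F)[C:4](=[O:2])[O:1][OH:5]>>CC(C)[C@H:9]1[C@H:8](C)[O:5]1.FC(F)(F)[C:4]([OH:2])=[O:1]`

Read from left to right, both reactions drawn here are of one class: each is an epoxidation of an alkene by a peracid (the Prilezhaev reaction).

The single change between the two structures is the group on C9. The ethoxycarbonyl member carries an ethoxycarbonyl group there, an ester group whose carbonyl carbon is bonded directly to C9; the isopropyl member carries an isopropyl group, whose branching carbon is bonded directly to C9. C9 is one of the two alkene carbons and gains a bond to O5, which places the varied group on a reacting atom. The other alkene carbon, C8, bears a methyl group, and each alkene is drawn with a trans double bond. The oxidant is the same peracid in both members: C4 bears a trifluoromethyl group and the carbonyl oxygen O2, with O1 bonded to C4, O5 bonded to O1 and H5 bonded to O5. In both members, C8-O5 and C9-O5 form, O5-O1 and O5-H5 break, and H5-O2 forms. C8-C9 drops to a single bond, C4-O2 drops to a single bond, and O1-C4 rises to a double bond. Each member gives an epoxide and trifluoroacetic acid. Each epoxide is a three-membered ring of two carbons and one oxygen. In the acid, O1 is the carbonyl oxygen and O2 carries the former H5.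

The two barriers have the same kind of zero: the separated molecules; no structure is optimised anew for either level: the geometries are those of B3LYP-D3(BJ)/def2-SVP; at 1.0 kcal/mol or less a gap counts as too close to call; the barriers are given in electronic energy, in the gas phase.

At B3LYP-D3(BJ)/def2-SVP the calculation gives 6.9 kcal/mol for the ethoxycarbonyl member and 3.1 kcal/mol for the isopropyl member: the two lie 3.8 kcal/mol apart, and the isopropyl member has the lower barrier.

For the ethoxycarbonyl member the barrier at B3LYP-D3(BJ)/def2-TZVP is 9.1 kcal/mol, for the isopropyl member it is 4.5 kcal/mol: the two lie 4.6 kcal/mol apart, and the isopropyl member has the lower barrier.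

The ethoxycarbonyl member's barrier moves by +2.2 kcal/mol from B3LYP-D3(BJ)/def2-SVP to B3LYP-D3(BJ)/def2-TZVP, the isopropyl member's by +1.4 kcal/mol; the isopropyl member's barrier less the ethoxycarbonyl member's makes a gap of -3.8 kcal/mol before the change and of -4.6 kcal/mol after, a move of 0.8 kcal/mol.

For the 551 pairs counted in this class, which 404 reactions make up, a barrier's move has a median size of 1.8 kcal/mol, a gap's move one of 0.5 kcal/mol, and eight of ten gaps move by no more than 1.0 kcal/mol; where the gap is called at B3LYP-D3(BJ)/def2-SVP, in 390 pairs, the order holds at B3LYP-D3(BJ)/def2-TZVP in 355, turns in none and is too close to call in 35; this pair is among those counted.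

Should a further pair of this class come up, the gap at B3LYP-D3(BJ)/def2-SVP stands for the gap at B3LYP-D3(BJ)/def2-TZVP, give or take 1.0 kcal/mol in eight cases of ten; a barrier by itself moves by 1.8 kcal/mol in the median, at least twice as far as a gap (0.5 kcal/mol); none of these numbers says how accurate either level is.

Here the gap moves by 0.8 kcal/mol, which is within the allowance of 1.0 kcal/mol; and the order stands: the lower barrier is the isopropyl member's at B3LYP-D3(BJ)/def2-SVP and at B3LYP-D3(BJ)/def2-TZVP.

How often such an estimate holds was counted on some computed cases of the class; for further cases it may hold less often.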